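`COC(=O)c1ccc([C@@H:9]2[CH:2]=[CH:8][CH2:4]2)cc1>>COC(=O)c1ccc(/[CH:9]=[CH:2]/[CH:8]=[CH2:4])cc1`

`c1ccc(C[C@H:9]2[CH:2]=[CH:8][CH2:4]2)cc1>>c1ccc(C/[CH:9]=[CH:2]/[CH:8]=[CH2:4])cc1`

The pair shown is made of two reactions of a single class: from left to right as drawn, an electrocyclic ring opening of a cyclobutene each time.

The two reactions differ at one position, the group on C9: the 4-(methoxycarbonyl)phenyl member carries a 4-(methoxycarbonyl)phenyl group there, the benzyl member a benzyl group. The left-hand side of each reaction is one molecule with a four-membered carbon ring that holds one double bond and one substituent. In that ring C9 is bonded to C2 and C4, C2 is double-bonded to C8, and C8 is bonded to C4, a methylene carbon. The right-hand side of each reaction is one open-chain molecule, with its carbons in the order C9, C2, C8, C4 and C4 as the terminal methylene. The C9-C4 bond breaks, and no new connection between atoms appears. C9-C2 rises to a double bond, C8-C4 rises to a double bond, and C2-C8 drops to a single bond. On both sides the changed group stands directly on C9, an atom whose bonds change. In the 4-(methoxycarbonyl)phenyl member a benzene ring is bonded to C9, and the ester group sits para to C9 on that ring, further off. In the benzyl member a methylene carbon is bonded to C9, and the phenyl ring is attached to that methylene carbon.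

Reactants and products keep the structures optimised at B3LYP-D3(BJ)/def2-SVP, where their harmonic frequencies are computed as well; either member's reaction energy is a difference between the reactant and the product, each at its lowest located minimum: right-hand side less left-hand side; only the kind of energy changes; level and medium stay B3LYP-D3(BJ)/def2-SVP and the gas phase; a difference of 1.0 kcal/mol or less is too close to call; above that, the lower reaction energy is the more negative or less positive one; free energy is meant at 298.15 K, with each molecule as an ideal gas at 1 atm. In electronic energy, -17.1 kcal/mol is computed as the reaction energy of the 4-(methoxycarbonyl)phenyl member, -12.9 kcal/mol as that of the benzyl member; the difference comes to 4.2 kcal/mol, and the lower value belongs to the 4-(methoxycarbonyl)phenyl member. The 4-(methoxycarbonyl)phenyl member's reaction energy in free energy amounts to -18.2 kcal/mol, the benzyl member's to -14.6 kcal/mol; the two differ by 3.6 kcal/mol, with the 4-(methoxycarbonyl)phenyl member the lower. The benzyl member's reaction energy less the 4-(methoxycarbonyl)phenyl member's equals the energy of an exchange on paper, in which the benzyl member's reaction runs forwards and the 4-(methoxycarbonyl)phenyl member's backwards. The shifts from electronic energy to free energy are -1.1 kcal/mol (the 4-(methoxycarbonyl)phenyl member) and -1.7 kcal/mol (the benzyl member): the difference goes from +4.2 kcal/mol to +3.6 kcal/mol, a change of 0.6 kcal/mol. From 120 reactions of this class 177 pairs were formed and counted: by size, reaction energies shift by 1.2 kcal/mol in the median and differences change by 0.4 kcal/mol; eight in ten differences change by no more than 0.7 kcal/mol; ranking is possible in electronic energy for 114 pairs: in free energy the ranking comes out the same in 108, opposite in none, too close to call in 6; this pair is part of that count. For a pair of the class that was not counted, no correction is applied: the difference in electronic energy is taken over in free energy, and eight times out of ten that misses by 0.7 kcal/mol or less; the lower member stays the lower in 108 of 114 pairs that can be ranked; one reaction energy alone shifts by 1.2 kcal/mol in the median, at least double the 0.4 kcal/mol of a difference; the accuracy of the harmonic treatment is not what these counts test. In this pair the difference changes by 0.6 kcal/mol, within the rule's 0.7 kcal/mol; the ranking is the same both times: the 4-(methoxycarbonyl)phenyl member lies lower in electronic energy and in free energy.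

How often such an estimate holds was counted on some computed cases of the class; for further cases it may hold less often.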